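I start with the drawing: `Clc1ccc(/[CH:8]=[CH:6]\[CH:1]=[CH:2]/[CH:5]=[CH2:9])cc1>>Clc1ccc([C@@H:8]2[CH2:9][CH:5]=[CH:2][CH:1]=[CH:6]2)cc1`. C8 carries a chlorophenyl group, with the chlorine para to the chain. Its partner C9 is a bare methylene end, with hydrogens alone on it. Between them runs the chain C6, C1, C2, C5, plain carbons with one hydrogen each.

Now the bonds. C9-C8 forms, and that closes a ring. The ring as drawn counts six carbons: C8, C9, C5, C2, C1, C6. C9-C5 drops to a single bond. C2-C1 drops to a single bond. C6-C8 drops to a single bond. C5-C2 rises to a double bond. C1-C6 rises to a double bond.

The step drawn here, read from left to right, is a 6 pi electrocyclic ring closure.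

I take the saddle point and the minima on both sides as optimised at B3LYP-D3(BJ)/def2-SVP. Every other level here is a single point on those geometries. That leaves questions open. How high is the barrier at each level? What does the reaction energy come to at each? How far apart do the numbers lie?

Unless something else is named, barriers are counted from the reactant at its lowest located minimum and given in electronic energy, in the gas phase, at B3LYP-D3(BJ)/def2-SVP. I begin at the geometry's own level. The calculation gives a barrier that comes to 30.7 kcal/mol above the reactant at its lowest located minimum, in electronic energy at B3LYP-D3(BJ)/def2-SVP in the gas phase. For the product side I note a -13.1 kcal/mol reaction energy between the reactant and the product, each at its lowest located minimum, in electronic energy at B3LYP-D3(BJ)/def2-SVP in the gas phase.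

I turn to M06-2X/6-311+G(d,p). On those geometries I find a barrier that comes to 32.3 kcal/mol above the reactant at its lowest located minimum, in electronic energy at M06-2X/6-311+G(d,p)//B3LYP-D3(BJ)/def2-SVP in the gas phase. On the product side I write down a -16.5 kcal/mol reaction energy between the reactant and the product, each at its lowest located minimum, in electronic energy at M06-2X/6-311+G(d,p)//B3LYP-D3(BJ)/def2-SVP in the gas phase. Going from B3LYP-D3(BJ)/def2-SVP to M06-2X/6-311+G(d,p)//B3LYP-D3(BJ)/def2-SVP, in electronic energy in the gas phase, raises the barrier, counted from the reactant at its lowest located minimum, by 1.6 kcal/mol.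

Two levels remain, and they share a basis set. I take them in turn. I open that pair with ωB97M-V/def2-TZVP. Here I record a barrier that comes to 32.6 kcal/mol above the reactant at its lowest located minimum, in electronic energy at ωB97M-V/def2-TZVP//B3LYP-D3(BJ)/def2-SVP in the gas phase. The product side carries a -18.0 kcal/mol reaction energy between the reactant and the product, each at its lowest located minimum, in electronic energy at ωB97M-V/def2-TZVP//B3LYP-D3(BJ)/def2-SVP in the gas phase. Going from B3LYP-D3(BJ)/def2-SVP to ωB97M-V/def2-TZVP//B3LYP-D3(BJ)/def2-SVP, in electronic energy in the gas phase, raises the barrier, counted from the reactant at its lowest located minimum, by 1.9 kcal/mol.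

That leaves ωB97X-D/def2-TZVP. On the same geometries I have a barrier that comes to 33.5 kcal/mol above the reactant at its lowest located minimum, in electronic energy at ωB97X-D/def2-TZVP//B3LYP-D3(BJ)/def2-SVP in the gas phase. For the product side I note a -16.6 kcal/mol reaction energy between the reactant and the product, each at its lowest located minimum, in electronic energy at ωB97X-D/def2-TZVP//B3LYP-D3(BJ)/def2-SVP in the gas phase. Going from B3LYP-D3(BJ)/def2-SVP to ωB97X-D/def2-TZVP//B3LYP-D3(BJ)/def2-SVP, in electronic energy in the gas phase, raises the barrier, counted from the reactant at its lowest located minimum, by 2.8 kcal/mol.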